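Look at the chain of three nitrogens in this step, with a methyl group on each end nitrogen and a carboxylic acid group on one of those same end nitrogens: `C/[N:5]=[N:8]/[N:6](C)[C:2](=O)O>>C/[N:5]=[N+:8](\[C:2](=O)O)[N-:6]C`. Steps of two public data sets, computed anew, with the same pattern of forming, breaking and order-changing bonds between the same elements make up its class.

What is the reactant? It is a neutral open-chain triazene with no formal charges. Which atom carries what? N5 bears a methyl group and is drawn with a double bond to N8. N8, the middle nitrogen, bears no substituent of its own: its only neighbours are N5 and N6. N6 bears the second methyl group and also C2, the carbon of the carboxylic acid group, which holds a carbonyl oxygen and a hydroxyl oxygen.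

What has to change on the way to the product? Watch C2. It starts on N6 and ends on N8, the neighbouring nitrogen, so the C2-N8 bond forms and the N6-C2 bond breaks. That is one bond made and one bond lost, and the carboxylic acid group passes as a unit from one nitrogen to the next. And N5 and N8? The link between them is drawn double on both sides of the arrow, and the methyl group on N5 stays in place. Is a ring drawn anywhere? No: both molecules are open chains, and the three nitrogens keep their sequence.

What is new in the product? N8 now bears the carboxylic acid group and a formal positive charge, and N6, with the methyl group as its one substituent, bears a formal negative charge.

On geometries from B3LYP-D3(BJ)/def2-SVP throughout: electronic energies in the gas phase, with barriers from the minimum at the reactant end of the path. 63.1 kcal/mol at M06-2X/def2-TZVP, 63.3 kcal/mol at ωB97M-V/def2-TZVP: this step's barrier moves by +0.2 kcal/mol between the two. Eight of ten of the 59 steps of its class computed alike show a move between -1.8 kcal/mol and +0.6 kcal/mol, with a median of -0.1 kcal/mol: this step lies inside that span. Between M06-2X/def2-TZVP and ωB97M-V/def2-TZVP the class's median move is small, -0.1 kcal/mol: on a next step of this class computed alike it is the allowance that counts: 1.7 kcal/mol around the barrier at M06-2X/def2-TZVP with the median added, as in eight of ten or more of these steps. For this step too the sum came within the allowance: 63.0 kcal/mol, 0.3 kcal/mol from its barrier at ωB97M-V/def2-TZVP; with nothing added the two barriers lie 0.2 kcal/mol apart; this step is one of the 59 steps counted.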